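Student: How close can one come to this transition state and its barrier from the drawn structures alone?

Let us take one attempt and hold it against the calculation. The forecaster could see the reactant `CN[C:1](=O)[CH2:8][OH:5]`, the two products `CN[CH:1]=O` and `[O:5]=[CH2:8]`, the list of bonds that change, the method and the medium. It saw no length, no bond order and no energy. The drawing itself says this much: H5 sits on O5, O5 on C8, and C8 on the amide carbon C1. In the products the former H5 sits on C1. The new bond is C1-H5. O5-H5 breaks, and C1-C8 breaks as well. The reacting atoms C1, C8, O5 and H5 form a ring of four atoms at the transition state.

Now the reasoning. The forecaster reasoned that a ring of four atoms would be a costly arrangement, since the hydrogen would have to bridge C1 and O5 while both are still held through C8. It reasoned further that the amide carbon would be a reluctant place for the hydrogen, since the lone pair of the neighbouring nitrogen should already feed into the carbonyl group. On both counts a high barrier was expected. The forecaster thought that the new carbonyl group of the small product would be gained only once C1-C8 was largely gone, so a stretched C1-C8 was expected at the saddle point. It also expected C1-H5 to be still longer than an ordinary bond of carbon to hydrogen. The forecaster judged that the exchange of bonds would cost some enthalpy overall, so it guessed a late transition state.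

Next, the geometry from the calculation. As marks for comparison, it gives C1-C8 at 1.53 Å in the reactant as the data set optimised it and O5-H5 at 0.96 Å. On the other side stands C1-H5 at 1.10 Å in the products as the data set optimised them together. The saddle point shows lengths of 1.45 Å for C1-H5 and 1.38 Å for O5-H5 and 1.94 Å for C1-C8 at the transition state.

Lengths are one measure; bond orders are another, and here charges are IAO charges and bond orders are Wiberg bond orders in the IAO basis, at B3LYP-D3(BJ)/def2-SVP on the data set's geometries. On how far each bond has come: C1-H5 stands at 24% of its change in bond order at the transition state, and C1-C8 stands at 59% of its change in bond order. For the third bond, O5-H5 stands at 77% of its change in bond order. Across the ring, the three forming and breaking bonds have made 53% of their change in bond order on average. The carbon-oxygen bond of the ring shows a bond order of 1.14 for C8-O5.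

Now the energies, with their convention stated beforehand: what follows is enthalpy at ωB97X-D3/def2-TZVP in the gas phase wherever nothing else is named, with each barrier counted from the reactant as the data set optimised it. The energies at ωB97X-D3/def2-TZVP are those of the data set of Grambow, Pattanaik and Green; the set checked that the motion of the imaginary mode fits the bonds that change and reports no path followed down from the saddle point; bond orders, charges and any energy named at B3LYP-D3(BJ)/def2-SVP are ours, on the data set's geometries. For the forward direction the calculation gives a 93.8 kcal/mol barrier in enthalpy at ωB97X-D3/def2-TZVP in the gas phase (above the reactant as the data set optimised it). Between the two sides it gives a reaction energy of 17.0 kcal/mol in enthalpy at ωB97X-D3/def2-TZVP in the gas phase (between the two sides as the data set optimised them). For the way back it gives a 76.8 kcal/mol reverse barrier in enthalpy at ωB97X-D3/def2-TZVP in the gas phase (above the products as the data set optimised them together, as one complex).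

That leaves the four guesses, taken one at a time. On the height of the barrier: the blind forecast of 68.0 kcal/mol for the barrier in enthalpy at ωB97X-D3/def2-TZVP in the gas phase (above the reactant as the data set optimised it) came out 25.8 kcal/mol too low. On the bond to hydrogen that forms: the blind forecast of 1.35 Å for C1-H5 at the transition state came out 0.10 Å too short, which counts as a hit. On the carbon-carbon bond that breaks: the forecast of 2.10 Å for C1-C8 came out 0.16 Å too long. On the position of the saddle point: the blind forecast that the transition state would be late does not hold: this is a central transition state.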